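`CC(C)/[CH:8]=[S+:2]/[O-:6].COC(=O)CC[C:7]#[CH:5]>>COC(=O)CC[C:7]1=[CH:5][O:6][S:2][C@@H:8]1C(C)C`

`CC(C)/[CH:8]=[S+:2]/[O-:6].c1ccc(C[C:7]#[CH:5])nc1>>CC(C)[C@H:8]1[S:2][O:6][CH:5]=[C:7]1Cc1ccccn1`

As drawn, from left to right, either reaction is a 1,3-dipolar cycloaddition of a sulfine (a thiocarbonyl oxide) to an alkyne.

The single change between the two structures lies in the alkyne. In the (methoxycarbonyl)methyl member, the methylene carbon attached to C7 carries a (methoxycarbonyl)methyl group, a further methylene that ends in a methyl ester. In the 2-pyridyl member, the same methylene carbon carries a 2-pyridyl ring, a six-membered ring joined through the carbon next to its ring nitrogen. The changed group stands one atom removed from C7, on the methylene next to that reacting atom. Both alkynes are terminal: C7 and C5 are joined by the triple bond, and C5 bears a hydrogen. The sulfine is the same in both members. Its C8 bears an isopropyl group and a hydrogen and is double-bonded to S2, which has a formal positive charge; S2 is single-bonded to O6, which has a formal negative charge. Two bonds form: C8-C7 and O6-C5. C8-S2 drops to a single bond, and C7-C5 drops to a double bond. No bond is drawn as breaking. Each product is a neutral five-membered ring running through C8, S2, O6, C5 and C7, with a double bond between C5 and C7. C8, now a stereocentre, bears the isopropyl group, and C7 bears the methylene with the changed group.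

All barriers here are electronic energies in the gas phase; a gap is called only where it is larger than 1.0 kcal/mol; the zero of both barriers is the separated molecules; the geometries come from B3LYP-D3(BJ)/def2-SVP for both levels.

At M06-2X/def2-TZVP, the (methoxycarbonyl)methyl member has a barrier of 23.6 kcal/mol and the 2-pyridyl member one of 21.7 kcal/mol; the gap is 1.9 kcal/mol, and the lower barrier is the 2-pyridyl member's.

At ωB97M-V/def2-TZVP the calculation gives 23.0 kcal/mol for the (methoxycarbonyl)methyl member and 21.2 kcal/mol for the 2-pyridyl member, a gap of 1.8 kcal/mol with the 2-pyridyl member as the lower.

The (methoxycarbonyl)methyl member's barrier moves by -0.6 kcal/mol from M06-2X/def2-TZVP to ωB97M-V/def2-TZVP, the 2-pyridyl member's by -0.5 kcal/mol; the gap between the two, counted as the 2-pyridyl member's barrier less the (methoxycarbonyl)methyl member's, changes from -1.9 kcal/mol to -1.8 kcal/mol, by 0.1 kcal/mol.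

Among 566 counted pairs that 461 reactions of the class form, a barrier's move has a median size of 0.6 kcal/mol, a gap's move one of 0.2 kcal/mol, and eight of ten gaps move by no more than 0.5 kcal/mol; counted over the 259 pairs whose gap is called at M06-2X/def2-TZVP: the same order at ωB97M-V/def2-TZVP in 251, the other order in none, too close to call in 8; the count takes in this pair too.

With a further pair of the class in view, what the gap is at M06-2X/def2-TZVP serves as the estimate at ωB97M-V/def2-TZVP, and eight of ten stay within 0.5 kcal/mol of that; a single barrier is another matter: its median move, 0.6 kcal/mol, is at least twice the gap's, 0.2 kcal/mol; these numbers are on the change of level alone, not on how true either level is.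

For this pair the gap's move is 0.1 kcal/mol: within the 0.5 kcal/mol that covers eight cases of ten; the pair's order holds: the 2-pyridyl member has the lower barrier at M06-2X/def2-TZVP and at ωB97M-V/def2-TZVP.

How often such an estimate holds was counted on some computed cases of the class; for further cases it may hold less often.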